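The step as drawn is `[N-:3]=[N+:2]=[O:1].C[C:6](C)=[CH:8]OC(F)(F)F>>C[C:6]1(C)[N:3]=[N:2][O:1][C@H:8]1OC(F)(F)F`. Two methyl groups sit on C6 of the alkene, and C8 bears one hydrogen and the oxygen of a trifluoromethoxy group. As drawn, from left to right, this step is a 1,3-dipolar cycloaddition of nitrous oxide to an alkene.

Nitrous oxide, `[N-:3]=[N+:2]=[O:1]`, is a chain of three atoms with O1 at one end and N3 at the other; N2 in the middle carries the formal positive charge and N3 the formal negative charge. The alkene, `C[C:6](C)=[CH:8]OC(F)(F)F`, has its carbon-carbon double bond between C6 and C8. The product side holds one molecule, `C[C:6]1(C)[N:3]=[N:2][O:1][C@H:8]1OC(F)(F)F`, with no formal charges. It is a ring of five atoms, in the order O1, N2, N3, C6, C8, with C8 bonded back to O1 and a double bond between N2 and N3. Two bonds are new, O1-C8 and N3-C6, and no bond is gone from the drawing. C8-C6 drops to a single bond, and O1-N2 drops to a single bond. In the product, C8 carries two oxygens, O1 and that of the trifluoromethoxy group, beside its hydrogen, and it is drawn with a defined configuration. C6 holds N3 and its two methyl groups.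

Reaction energies are differences between the separate, relaxed molecules of the two sides; both levels are run on one set of geometries, from B3LYP-D3(BJ)/def2-SVP; electronic energies in the gas phase are used throughout. For this step the calculation gives a reaction energy of -5.7 kcal/mol at B3LYP/def2-SVP and of -10.9 kcal/mol at B3LYP-D3(BJ)/def2-SVP: a shift of -5.2 kcal/mol. For this class (284 counted steps), the median shift is -5.0 kcal/mol, with eight of ten between -6.1 kcal/mol and -4.0 kcal/mol; among those counted, this step lies inside that span. For a further step in this class, the estimate of the reaction energy at B3LYP-D3(BJ)/def2-SVP is the value at B3LYP/def2-SVP less 5.0 kcal/mol, usually to within 1.1 kcal/mol, as far as that span reaches from the median; such a margin covers the move from one level to the other and says nothing of the error left at the second. On this step: -5.7 kcal/mol less 5.0 kcal/mol gives -10.7 kcal/mol; the value computed at B3LYP-D3(BJ)/def2-SVP is -10.9 kcal/mol, 0.2 kcal/mol away, inside the margin; if the 5.0 kcal/mol is left out, the gap comes to 5.2 kcal/mol.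

How often such an estimate holds was counted on some computed cases of the class; for further cases it may hold less often.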